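`CC(C)/[CH:1]=[S+:8]/[O-:6].c1cc([CH:3]=[CH2:5])co1`

An isopropyl group and one hydrogen sit on C1 of the sulfine `CC(C)/[CH:1]=[S+:8]/[O-:6]`. Next to C1 stands S8, which bears a formal positive charge and is joined to O6, the atom with the formal negative charge. In the alkene `c1cc([CH:3]=[CH2:5])co1`, C3 carries a furan ring and one hydrogen, whereas C5 is a methylene end with two hydrogens and no other group. The step as drawn is `CC(C)/[CH:1]=[S+:8]/[O-:6].c1cc([CH:3]=[CH2:5])co1>>CC(C)[C@H:1]1[S:8][O:6][CH2:5][C@H:3]1c1ccoc1`. The step drawn here, read from left to right, is a 1,3-dipolar cycloaddition of a sulfine (a thiocarbonyl oxide) to an alkene. Reading the two sides against each other, C1 is bonded to C3 on the right and O6 to C5, so two bonds form, C1-C3 and O6-C5. C1-S8 drops to a single bond, and C3-C5 drops to a single bond. The isopropyl group stays on C1, the furan ring stays on C3, and that furan ring is drawn alike on both sides. The new ring of the drawn product has five members: one sulfur, one oxygen and three carbons. Around it the atoms run C1, S8, O6, C5, C3 and back to C1. The drawn product carries no formal charges, and both C1 and C3 are stereocentres in it. The transition state on this path is the endo one. What remains open lies beyond the drawing: the position of that transition state on the path, its height, and the progress of the forming bonds. What follows is electronic energy at B3LYP-D3(BJ)/def2-SVP in the gas phase wherever nothing else is named, with each barrier counted from the complex of the two partners. The bond orders are of Wiberg's kind, in the IAO basis and the charges are IAO charges. Along the path, the pairs to look at are C1 with C3 and O6 with C5. At 25% of the stretch of the path in which the bonds change the electronic energy at B3LYP-D3(BJ)/def2-SVP in the gas phase is 11.5 kcal/mol above the complex of the two partners, with C1-C3 at 2.55 Å (bond order 0.11), O6-C5 at 2.30 Å (0.15). Where does the transition state lie? The transition state lies at 50% of the stretch of the path in which the bonds change. How high is that saddle point? The calculation gives a 16.9 kcal/mol barrier in electronic energy above the complex of the two partners at B3LYP-D3(BJ)/def2-SVP in the gas phase. Beside it stands a 24.9 kcal/mol barrier in electronic energy above the complex of the two partners at ωB97M-V/def2-TZVP//B3LYP-D3(BJ)/def2-SVP in the gas phase. How far have the two forming bonds come at the transition state? The two forming bonds have made 39% of their change in bond order at the transition state, on average: by that measure (under 40% early, over 60% late) it is early; where it lies on the way, in per cent of the stretch, is another measure. Along the path the bonds change in one stage. Then C1-C3 and O6-C5 are the bonds to read once more. At 73% of the stretch of the path in which the bonds change the electronic energy at B3LYP-D3(BJ)/def2-SVP in the gas phase is 7.4 kcal/mol above the complex of the two partners, with C1-C3 at 2.05 Å (bond order 0.67), O6-C5 at 1.75 Å (0.74). At 73% of that stretch the path is not yet at its end: the energy there lies 35.4 kcal/mol above the minimum at the product end of the path. The calculation finds a reaction energy in electronic energy between the minima at the two ends of the path at B3LYP-D3(BJ)/def2-SVP in the gas phase that comes to -28.0 kcal/mol. Oxidised sulfur needs a larger basis than def2-SVP. With the geometries unchanged, a better level, ωB97M-V/def2-TZVP, gives this step a reaction energy of -23.6 kcal/mol.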